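In `CC(=O)[N-:6][N+:9](C)=[CH2:8]` an acetyl group sits on N6, which bears a formal negative charge, and a methyl group sits on N9, which bears a formal positive charge and is doubly bonded to the methylene carbon C8. In the alkene `COC(=O)O[CH:2]=[CH2:3]`, methyl vinyl carbonate, the methoxycarbonyloxy group sits on C2 through an oxygen atom, and C3 is the methylene end of the double bond. The product side is the single molecule `COC(=O)O[C@H:2]1[CH2:8][N:9](C)[N:6](C(C)=O)[CH2:3]1`. As drawn, from left to right, this step is a 1,3-dipolar cycloaddition of an azomethine imine to an alkene. The product is a pyrazolidine, a saturated ring of five atoms, two of them adjacent nitrogens, and it carries no formal charge. Two bonds are new on the product side: C8-C2 joins the methylene carbon of the azomethine imine to the oxygen-bearing carbon of the alkene, and N6-C3 joins the acetyl-bearing nitrogen to the methylene end of the alkene. C8-N9 drops to a single bond, and C2-C3 drops to a single bond. On the product side C2 is a stereocentre, drawn with one configuration, and N6 and N9 are each bonded to three heavy atoms. By reaction energy is meant the difference between the separate, relaxed molecules of the two sides; both levels are run on one set of geometries, from B3LYP-D3(BJ)/def2-SVP; electronic energies in the gas phase are used throughout. At B3LYP/def2-SVP this step's reaction energy is -40.5 kcal/mol; at B3LYP-D3(BJ)/def2-SVP it is -48.6 kcal/mol: the reaction energy shifts by -8.1 kcal/mol. Among the 238 steps counted for this class, shifts run from -10.7 kcal/mol to -7.3 kcal/mol in eight cases of ten, with a median of -8.8 kcal/mol; this step, one of those counted, lies inside that span. With a further step of this class in hand, the reaction energy at B3LYP-D3(BJ)/def2-SVP is estimated as the one at B3LYP/def2-SVP less 8.8 kcal/mol, allowing 1.9 kcal/mol, that span's farthest reach from its median; such a margin covers the move from one level to the other and says nothing of the error left at the second. On this step: -40.5 kcal/mol less 8.8 kcal/mol gives -49.3 kcal/mol; the calculation at B3LYP-D3(BJ)/def2-SVP has -48.6 kcal/mol, a gap of 0.7 kcal/mol, inside the margin.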